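`O=c1o[cH:7][cH:1][cH:6][cH:4]1.Cc1ccc([CH:5]=[CH2:3])cc1>>Cc1ccc([C@H:5]2[C@@H:4]3C(=O)O[C@@H:7]([CH:1]=[CH:6]3)[CH2:3]2)cc1`

`O=c1o[cH:7][cH:1][cH:6][cH:4]1.CC(=O)N[CH:5]=[CH2:3]>>CC(=O)N[C@@H:5]1[C@H:4]2C(=O)O[C@H:7]([CH:1]=[CH:6]2)[CH2:3]1`

Each of the two reactions drawn here, read from left to right, is a Diels-Alder reaction of a 2-pyrone with an alkene.

What stays the same in both reactions: the pyrone. It is a six-membered cyclic ester, a lactone. Going round its ring: the carbonyl carbon, C4, C6, C1, C7, the ring oxygen, then back to the carbonyl carbon. As drawn, its diene runs C4-C6-C1-C7, with double bonds at C4-C6 and C1-C7. Each alkene has a double bond C5-C3, with C3 a bare methylene end and C5 carrying one hydrogen and the varied group.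

The 4-methylphenyl member has a benzene ring bonded to C5, with a methyl group para to that bond. The acetamido member has a nitrogen bonded to C5, and that nitrogen carries one hydrogen and an acetyl group. Either way, the changed group sits directly on C5, an atom that gains a bond.

Both members make the same changes. C4-C5 forms and C7-C3 forms, and no bond breaks as drawn. C4-C6, C1-C7 and C5-C3 each drop to a single bond, and C6-C1 rises to a double bond.

Each product is a bicyclic lactone. C4 and C7 are its bridgeheads, linked through the lactone unit, through C6-C1 and through C5-C3. The varied group stays on C5, next to bridgehead C4, and the methylene C3 is bonded to bridgehead C7.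

Which barrier is the lower is said only for gaps over 1.0 kcal/mol; the barriers are given at B3LYP-D3(BJ)/def2-SVP, in the gas phase, all of them; one set of geometries, from B3LYP-D3(BJ)/def2-SVP, serves both kinds of energy, and the harmonic frequencies come from there too; either member's barrier starts from the separated molecules; 298.15 K and 1 atm, ideal gas, are the conditions of the free energies; the free energy, unlike the electronic energy, counts that two separate molecules give up free motion to reach one saddle point.

In electronic energy the calculation gives 13.3 kcal/mol for the 4-methylphenyl member and 15.7 kcal/mol for the acetamido member; the 4-methylphenyl member's is the lower by 2.4 kcal/mol.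

In free energy the barrier is 28.2 kcal/mol for the 4-methylphenyl member and 30.9 kcal/mol for the acetamido member: the 4-methylphenyl member has the lower barrier, by 2.7 kcal/mol.

The barriers move by +14.9 kcal/mol for the 4-methylphenyl member and by +15.2 kcal/mol for the acetamido member between electronic energy and free energy; with its sign, as the acetamido member's barrier less the 4-methylphenyl member's, the gap reads +2.4 kcal/mol and then +2.7 kcal/mol: a move of 0.3 kcal/mol.

With 178 pairs of 125 reactions of this class counted, 15.0 kcal/mol is the median size of a barrier's move and 0.4 kcal/mol that of a gap's; eight of ten gaps move by 0.7 kcal/mol or less; the order that is called in electronic energy, in 128 pairs, stands in free energy in 116, is turned round in 1 and is too close to call in 11; the count takes in this pair too.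

Where a further pair of the class comes in, the gap in free energy is usually found within 0.7 kcal/mol of the gap in electronic energy; a barrier by itself moves by 15.0 kcal/mol in the median, at least twice as far as a gap (0.4 kcal/mol); the 0.7 kcal/mol comes from the spread of the gaps' moves and says nothing of the error of the harmonic treatment.

This pair's own move of the gap, 0.3 kcal/mol, lies within the 0.7 kcal/mol that covers eight cases of ten; the order of the two holds, with the 4-methylphenyl member the lower in electronic energy as in free energy.

How often such an estimate holds was counted on some computed cases of the class; for further cases it may hold less often.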